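The ring to watch holds six reacting atoms at the saddle point, and the drawing tells which ones: `CC[C:6]([CH:3]=[CH2:7])=[CH2:2].FC(F)[CH:8]=[O:4]>>CC[C:6]1=[CH:3][CH2:7][O:4][C@H:8](C(F)F)[CH2:2]1`.

The step drawn here, read from left to right, is a hetero-Diels-Alder reaction of a diene with a heterodienophile.

Read the left side atom by atom. In `[CH2:7]=[CH:3][C:6](=[CH2:2])CC` the chain runs C2, C6, C3, C7, and C6 carries the ethyl group. C2 and C7 are the two methylene ends. In `[O:4]=[CH:8]C(F)F` the carbon C8 carries the difluoromethyl group and is double-bonded to O4. Two bonds must form: C2-C8 closes at one end of the chain and C7-O4 at the other. The drawing demands further changes inside the chain and the carbonyl group. C2-C6 drops to a single bond, C3-C7 drops to a single bond, C8-O4 drops to a single bond, and C6-C3 rises to a double bond. The product is a six-membered ring containing one oxygen, with its one double bond between C6 and C3. The saddle point that joins the two sides has an exo shape.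

The saddle point and the minima on both sides were optimised at B3LYP-D3(BJ)/def2-SVP. Every other level here is a single point on those geometries. How high is the barrier at each level, and how far apart do the numbers lie for this one saddle point? And what energy separates the two sides of the step at each level?

What follows is electronic energy at B3LYP-D3(BJ)/def2-SVP in the gas phase, with each barrier counted from the separated molecules, wherever nothing else is named. What does going from the geometry's own level to each of the others do to the barrier?

Take the basis set first: in electronic energy in the gas phase, the change from B3LYP-D3(BJ)/def2-SVP to B3LYP-D3(BJ)/def2-TZVP//B3LYP-D3(BJ)/def2-SVP raises the barrier, counted from the separated molecules, by 4.5 kcal/mol. With a second functional, in electronic energy in the gas phase, the change from B3LYP-D3(BJ)/def2-SVP to PBE0-D3(BJ)/def2-SVP//B3LYP-D3(BJ)/def2-SVP lowers the barrier, counted from the separated molecules, by 1.8 kcal/mol. Next, in electronic energy in the gas phase, the change from B3LYP-D3(BJ)/def2-SVP to ωB97M-V/def2-TZVP//B3LYP-D3(BJ)/def2-SVP raises the barrier, counted from the separated molecules, by 6.7 kcal/mol. The last two levels share one name and carry two basis sets. On the first of them, in electronic energy in the gas phase, the change from B3LYP-D3(BJ)/def2-SVP to ωB97X-D/def2-SVP//B3LYP-D3(BJ)/def2-SVP raises the barrier, counted from the separated molecules, by 3.7 kcal/mol. On the second, in electronic energy in the gas phase, the change from B3LYP-D3(BJ)/def2-SVP to ωB97X-D/def2-TZVP//B3LYP-D3(BJ)/def2-SVP raises the barrier, counted from the separated molecules, by 8.0 kcal/mol.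

What, then, is the barrier itself at each level? On the geometries optimised at B3LYP-D3(BJ)/def2-SVP, the saddle point's and those of the minima on both sides, the barrier in electronic energy above the separated molecules in the gas phase comes to 11.7 kcal/mol at B3LYP-D3(BJ)/def2-SVP, 16.2 kcal/mol at B3LYP-D3(BJ)/def2-TZVP, 9.9 kcal/mol at PBE0-D3(BJ)/def2-SVP, 18.4 kcal/mol at ωB97M-V/def2-TZVP, 15.4 kcal/mol at ωB97X-D/def2-SVP and 19.7 kcal/mol at ωB97X-D/def2-TZVP.

Now the two ends of the step, the separate starting molecules on one side and the ring `CCC1=CCO[C@H](C(F)F)C1` on the other. The calculation gives the step a reaction energy of -35.3 kcal/mol in electronic energy between the separate, relaxed molecules of the two sides at B3LYP-D3(BJ)/def2-SVP in the gas phase, and beside it a reaction energy of -27.8 kcal/mol in electronic energy between the separate, relaxed molecules of the two sides at B3LYP-D3(BJ)/def2-TZVP//B3LYP-D3(BJ)/def2-SVP in the gas phase. Next stand a reaction energy of -44.2 kcal/mol in electronic energy between the separate, relaxed molecules of the two sides at PBE0-D3(BJ)/def2-SVP//B3LYP-D3(BJ)/def2-SVP in the gas phase and a reaction energy of -34.8 kcal/mol in electronic energy between the separate, relaxed molecules of the two sides at ωB97M-V/def2-TZVP//B3LYP-D3(BJ)/def2-SVP in the gas phase. The closing pair is a reaction energy of -40.8 kcal/mol in electronic energy between the separate, relaxed molecules of the two sides at ωB97X-D/def2-SVP//B3LYP-D3(BJ)/def2-SVP in the gas phase and a reaction energy of -33.6 kcal/mol in electronic energy between the separate, relaxed molecules of the two sides at ωB97X-D/def2-TZVP//B3LYP-D3(BJ)/def2-SVP in the gas phase.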